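`n1c[n:8]c2ccc(COc3cc(F)cc(c3)C3(OC)CCOCC3)cc2c1.C[CH2:1][Br:7]`

The bonds to look at are N8-C1 and C1-Br7, in this reaction: `n1c[n:8]c2ccc(COc3cc(F)cc(c3)C3(OC)CCOCC3)cc2c1.C[CH2:1][Br:7]>>C1(OC)(c2cc(cc(c2)OCc2cc3c(cc2)[n+:8](cnc3)[CH2:1]C)F)CCOCC1.[Br-:7]`. N8-C1 forms and C1-Br7 breaks. As drawn, the step is an SN2 attack on an alkyl halide by the ring nitrogen of a pyridine-type heteroarene.

N8 is a member of a six-membered ring that holds a second nitrogen, and that ring is fused to a benzene ring. One neighbour of N8 is a ring-fusion carbon; the other is the ring carbon between the two nitrogens. C1 is the methylene carbon of the bromoethane, and it bears a methyl group, two hydrogens and Br7. In the product, N8 carries the ethyl group and a formal positive charge, and Br7 is bromide. The fluorinated benzene ring and the oxygen-containing ring with its methoxy group hang on an ether link, and neither is bonded to a reacting atom.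

How long are the two changing bonds at the transition state? How far has each changed there? Which partner gives electrons? And how large is the barrier?

The bromoethane in the reactant has C1-Br7 at 1.96 Å in the path's first minimum. The optimised transition state has lengths of 1.92 Å for N8-C1 and 2.58 Å for C1-Br7 at the transition state, with N8-C1-Br7 at 159° at the transition state. The new bond in the product comes out as N8-C1 at 1.49 Å at the end of the path.

To gauge how far each bond has changed, note that Wiberg bond orders and charges were computed with GFN2-xTB. The saddle point shows N8-C1 with a bond order of 0.45 at the saddle point and C1-Br7 with a bond order of 0.41. As for the electrons, the substrate has given up charge at the transition state, and the bromoethane has taken up charge at the transition state.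

That leaves the height of the step. Energies and coordinates were produced by a neural network potential, OrbMol v2. For this step, barriers start from the separated molecules, in gas-phase free energy (Grimme's treatment of low modes, 1 atm and 298 K), except where stated. The computation returns a barrier that comes to 44.7 kcal/mol. The path began from a single initial conformer. The potential was fitted to ωB97M-V/def2-TZVPD.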